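`CS[C:6](=[S:5])[O:2][C:1](C)(CC(F)(F)F)[CH3:3]>>CS[C:6]([SH:5])=[O:2].C[C:1](CC(F)(F)F)=[CH2:3]`

`CS[C:6](=[S:5])[O:2][C:1](C)(CCC#N)[CH3:3]>>CS[C:6]([SH:5])=[O:2].C[C:1](CCC#N)=[CH2:3]`

The two reactions drawn here belong to one class: read from left to right, each is a Chugaev elimination.

The single change between the two structures lies in the side chain on C1: the trifluoromethyl member carries a trifluoromethyl group where the cyanomethyl member carries a cyanomethyl group. Each of these groups stands on a methylene carbon attached to C1, so it is bonded to no reacting atom, and one carbon separates it from C1. Both reactants are methyl xanthates of tertiary alcohols. C1 bears O2, a methyl group, the side chain and the methyl carbon C3; O2 links C1 to C6, and C6 bears S5 as a double bond and a methylsulfanyl group. In each reaction, H3 passes from C3 to S5: the H3-S5 bond forms, the H3-C3 bond breaks and the C1-O2 bond breaks. In the same step, C3-C1 rises to a double bond, O2-C6 rises to a double bond and C6-S5 drops to a single bond. The reacting atoms C1, O2, C6, S5, H3 and C3 form a ring of six atoms at the transition state. One product, common to both members, is a thiol in which C6 bears the carbonyl oxygen O2, the methylsulfanyl group and S5, with the former H3 on S5. The other is an alkene with a double bond between C1 and C3, which ends in the methylene carbon C3 and retains the methyl group and the side chain on C1.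

The two barriers have the same kind of zero: the reactant at its lowest located minimum; electronic energy and the gas phase apply to every barrier here; the energies at both levels rest on the geometries optimised at B3LYP-D3(BJ)/def2-SVP; gaps of 1.0 kcal/mol or less are left uncalled.

At B3LYP-D3(BJ)/def2-SVP, the trifluoromethyl member has a barrier of 30.3 kcal/mol and the cyanomethyl member one of 28.9 kcal/mol: the two lie 1.4 kcal/mol apart, and the cyanomethyl member has the lower barrier.

The trifluoromethyl member comes to a barrier of 27.7 kcal/mol at B3LYP-D3(BJ)/def2-TZVP, the cyanomethyl member to one of 26.6 kcal/mol; the gap is 1.1 kcal/mol, and the lower barrier is the cyanomethyl member's.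

With the change of level the trifluoromethyl member's barrier moves by -2.6 kcal/mol and the cyanomethyl member's by -2.3 kcal/mol; taken as the cyanomethyl member's barrier less the trifluoromethyl member's, the gap is -1.4 kcal/mol at B3LYP-D3(BJ)/def2-SVP and -1.1 kcal/mol at B3LYP-D3(BJ)/def2-TZVP, a move of 0.3 kcal/mol.

Taking the counted pairs of the class together, 119 pairs of 134 reactions, by size, the median move is 1.9 kcal/mol for a barrier and 0.7 kcal/mol for a gap, and eight gaps of ten move by 1.3 kcal/mol or less; the order that is called at B3LYP-D3(BJ)/def2-SVP, in 86 pairs, stands at B3LYP-D3(BJ)/def2-TZVP in 64, is turned round in none and is too close to call in 22; this pair is one of those counted.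

When a further pair of the class is taken up, the estimate of the gap at B3LYP-D3(BJ)/def2-TZVP is the gap at B3LYP-D3(BJ)/def2-SVP, to within 1.3 kcal/mol in eight cases of ten; a single barrier is another matter: its median move, 1.9 kcal/mol, is at least twice the gap's, 0.7 kcal/mol; these numbers leave aside how near either level comes to the truth.

This pair's own move of the gap, 0.3 kcal/mol, lies within the 1.3 kcal/mol that covers eight cases of ten; the pair's order holds: the cyanomethyl member has the lower barrier at B3LYP-D3(BJ)/def2-SVP and at B3LYP-D3(BJ)/def2-TZVP.

How often such an estimate holds was counted on some computed cases of the class; for further cases it may hold less often.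

B3LYP-D3(BJ)/def2-TZVP puts the barriers too low: on the same geometries ωB97M-V/def2-TZVP gives 36.0 kcal/mol for the trifluoromethyl member and 34.7 kcal/mol for the cyanomethyl member.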